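`N[C:9]1=[N:1][N:6]=[C:3](O)C1`

Student: How high is the barrier for closing C3 onto C9 in this ring, and where on the path does the transition state sit?

Let me begin with what the forecaster could see, and what not. It had the two drawn structures, the list of bonds that change, the level and the medium. It saw no energy, no length and no bond order from the calculation.

The reactant is `N[C:9]1=[N:1][N:6]=[C:3](O)C1`, a five-membered ring. C9 carries the amino group, C3 carries the hydroxy group, and a methylene carbon joins the two. On the other side of the ring the chain runs from C9 through N1 and N6 to C3. The product is `N[C:9]12C[C:3]1(O)[N:6]=[N:1]2`. In it the bond C3-C9 forms across the ring, so a three-membered ring and a four-membered ring share that new bond. As drawn, C3-N6 drops to a single bond, C9-N1 drops to a single bond, and N6-N1 rises to a double bond.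

From these drawings the forecaster reasoned that the step is a four-electron ring closure. It reasoned that the ring leaves the two ends only the disrotatory sense of closing, which it thought to be the thermally disfavoured one. The transition state should therefore do without the stabilisation of an allowed path, and the forecaster pictured it as radical-like at the two carbon ends. The forecaster judged the bicyclic product to be much poorer in energy than the reactant. The transition state would then lie late, with the new bond expected to be a stretched single bond. The forecaster thought that the amino and hydroxy groups would ease the barrier somewhat. It concluded that the disfavoured closing and the costly product should still decide how high the barrier is.

Now to the calculation, beginning with geometry. The saddle point carries a single imaginary frequency of 614i cm-1, and the path has a single stage. The optimised structure there has C3-C9 measuring 1.80 Å at the transition state, to be set beside C3-C9 measuring 1.52 Å at the product end of the path. On this distance, the blind forecast of 2.05 Å for C3-C9 at the transition state came out 0.25 Å too long.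

For the energies a convention is needed: unless something else is named, an energy here is an electronic energy at ωB97M-V/def2-TZVP on geometries from B3LYP-D3(BJ)/def2-SVP in the gas phase, and a barrier is counted from the minimum at the reactant end of the path. The product minimum stands at a reaction energy of 68.2 kcal/mol in electronic energy between the minima at the two ends of the path at ωB97M-V/def2-TZVP//B3LYP-D3(BJ)/def2-SVP in the gas phase. The climb to the saddle point is a barrier in electronic energy above the minimum at the reactant end of the path at ωB97M-V/def2-TZVP//B3LYP-D3(BJ)/def2-SVP in the gas phase that comes to 88.8 kcal/mol. The blind forecast of 58.0 kcal/mol for the barrier in electronic energy above the minimum at the reactant end of the path at ωB97M-V/def2-TZVP//B3LYP-D3(BJ)/def2-SVP in the gas phase came out 30.8 kcal/mol too low.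

Your second question was where the transition state sits. A word on terms: by bond order is meant the Wiberg bond order in the IAO basis, by charge the IAO charge, at B3LYP-D3(BJ)/def2-SVP. Around the ring the saddle point shows C3-N6 with a bond order of 1.00 at the transition state, N6-N1 with a bond order of 1.62 and C9-N1 with a bond order of 1.18. The new bond appears as C3-C9 with a bond order of 0.47, and C3-C9 has covered 52% of the way to its product bond order. As for the position on the path, the blind forecast that the transition state would be late does not hold: the transition state is central.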